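Let's begin with the ring of atoms in which the bonds change, and here is the reaction as drawn: `C=CC[N+:9](=[CH2:4])[O-:2].C/[CH:7]=[CH:5]/C(F)(F)F>>C=CC[N:9]1[CH2:4][C@@H:5](C(F)(F)F)[C@H:7](C)[O:2]1`. At the transition state the reacting atoms form a ring of five atoms, and the shape is endo. Endo and exo go by the alkene's methyl group here, and not by its trifluoromethyl group. Which atoms are they? Three come from the left-hand partner, a nitrone: O2, N9 and C4. Two come from the right-hand partner, an alkene: C5 and C7.

Take the nitrone on its own, `C=CC[N+:9](=[CH2:4])[O-:2]`. N9 carries a formal plus charge, O2 carries a formal minus charge, and C4 is a methylene end joined to N9 by a double bond. N9 also bears an allyl group. Does that arm take part? As drawn, its carbon-carbon double bond reaches the product unchanged, and you can leave it aside.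

Now the other partner, `C/[CH:7]=[CH:5]/C(F)(F)F`. C5 and C7 share a double bond, drawn trans. C5 carries the trifluoromethyl group and C7 carries the methyl group.

What has to happen? Compare the two ends of each partner with the product. C4 is bonded to C5 there, and O2 is bonded to C7. So C4-C5 forms and O2-C7 forms: two new bonds, in the same step.

And what do you get? The product, `C=CC[N:9]1[CH2:4][C@@H:5](C(F)(F)F)[C@H:7](C)[O:2]1`, is an isoxazolidine with a five-membered ring that runs from O2 to N9, on to C4, C5 and C7, and back to O2. The formal charges of the nitrone stand nowhere in it: N9 and O2 are drawn neutral. C5 and C7 are now stereocentres as drawn, and each still holds the group it carried in the alkene.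

How high does this step stand?

Each number in a solvent rests on single points at the gas-phase geometries, in electronic energy at B3LYP-D3(BJ)/def2-SVP, and is set against the gas phase; the barrier is counted from the complex of the two partners; up to 0.5 kcal/mol counts as about the same. For this step the calculation gives a barrier of 15.3 kcal/mol in the gas phase. Acetonitrile raises the barrier by 0.5 kcal/mol in the conductor-like model and raises it by 0.3 kcal/mol in SMD: both count as about the same as in the gas phase. Toluene raises the barrier by 0.3 kcal/mol in the conductor-like model and raises it by 0.2 kcal/mol in SMD: both count as about the same as in the gas phase. In the conductor-like model the barrier comes out about the same in acetonitrile and in toluene: 0.2 kcal/mol apart. Charges are IAO charges. The labelled atoms are O2, N9 and C4 of the nitrone and C5 and C7 of the alkene, and at them C4-C5 and O2-C7 form, C4-N9 and C5-C7 drop to a single bond, and N9-O2 stays drawn as a single bond. At the transition state the labelled atoms bear 0.28 e less charge, signs aside, than at the reactant end of the path. Take 100 steps computed alike whose labelled atoms bear over 0.10 e less charge, signs aside, at the transition state: acetonitrile in the conductor-like model lowers the barrier in 31 of them, leaves it about the same in 37 and raises it in 32; this step is among the 37 with about the same barrier; in SMD acetonitrile leaves this step's barrier about the same.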